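Notes to self, reading the drawing: `c1c([C:9]#[CH:6])cccc1/N=C(/NNc1ccccc1C(F)(F)F)C(=O)C.c1c(OC)ccc(c1)[N:8]=[N+:2]=[N-:1]>>c1cc(ccc1OC)-[n:8]1[cH:6][c:9]([n:1][n:2]1)-c1cccc(c1)/N=C(\C(C)=O)NNc1c(C(F)(F)F)cccc1`. C6 is the terminal alkyne carbon and bears only its hydrogen. C9 bears the aryl ring of the substrate, and that ring has a nitrogen substituent meta to the alkyne. The acetyl group and the ring with the trifluoromethyl group lie several bonds from C9. On the anisyl azide, N8 bears the aryl ring, with the methoxy group para to it. N2 is the central nitrogen, formally positive, and N1 is the terminal one, formally negative.

In kind, the step is a cycloaddition of an azide to a terminal alkyne that gives the 1,4-triazole.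

C6-N8 and C9-N1 are the new bonds. As drawn, no bond breaks between the two sides. The product holds a new five-membered ring.

Open questions. Which of the new bonds is shorter at the transition state? What bond orders do they have there? How much bond order is left in C6-C9, and in the azide bonds N8-N2 and N2-N1? Which partner gives up charge? What is the barrier, and where does the reaction energy lie? The neural network potential OrbMol v2 supplied both geometries and energies. The potential aims to copy ωB97M-V/def2-TZVPD. Energies and geometries both carry a correction from a small network taught on similar steps at the potential's target DFT level.

Geometry comes first: C6-N8 in the transition structure, 2.11 Å, is shorter than C9-N1, 2.18 Å. For the numbers on the bonds, Wiberg bond orders and charges come from GFN2-xTB. The forming bonds show a bond order of 0.25 for C6-N8 in the transition structure and a bond order of 0.25 for C9-N1. The alkyne unit has a bond order of 2.54 for C6-C9. On the azide side the calculation finds a bond order of 1.44 for N8-N2 and a bond order of 2.09 for N2-N1.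

Now the charge between the partners: the substrate has given up electron density at the saddle point, and the anisyl azide has taken up electron density at the saddle point.

On to the energies.

For these, the scale is gas-phase electronic energy, from the separated molecules. The climb comes out as a 20.6 kcal/mol barrier. For the whole step the calculation finds an energy change of -71.9 kcal/mol between the separate, relaxed molecules of the two sides. One initial conformer lies behind the barrier.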